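On seeing the structures, the forecaster thought of a carbon migration joined to a proton transfer inside a ring. The forecaster pictured the proton sliding between the two oxygens while the old carbon-carbon bond would give way to a new carbon-carbon bond. The drawn structures set the frame for this. The reactant is `C[C:2](CN[CH:1]([OH:4])[CH2:8]N)=[O:3]` and the product is `C[C:2](CN[CH:1]=[O:4])([OH:3])[CH2:8]N`. In the reactant C1 bears the hydroxyl group made of O4 and H4, the aminomethyl carbon C8 and a nitrogen. That nitrogen is tied through a methylene group to the ketone carbon C2, whose carbonyl oxygen is O3. Four bonds change as drawn. C8-C2 forms and O3-H4 forms. C1-C8 breaks and O4-H4 breaks. C1-O4 rises to a double bond, and C2-O3 drops to a single bond. The reacting atoms C8, C1, O4, H4, O3 and C2 form a ring of six atoms at the transition state.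

On the barrier, the forecaster reasoned that breaking a carbon-carbon single bond in a neutral molecule would be costly even with a new carbon-carbon bond forming beside it. It reasoned that the amino group on the migrating carbon could lend only some support to carbanion-like character there, and that the nitrogen lone pair next to C1 would help to push the leaving carbon out. The forecaster concluded that stretching the old carbon-carbon bond while the new carbon-carbon bond was only partly formed would place the barrier high.

On the look of the transition state, the forecaster expected the product to be the stabler side. The forecaster judged that the reorganisation of the heavy atoms would outweigh this, so that the transition state should be central. The proton was expected to be shared close to evenly between the two oxygens, and the forming O3-H4 bond was expected to be a little longer than the breaking O4-H4 bond.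

Now to the calculation, geometry before energy. The saddle point shows C8-C2 at 2.37 Å and O3-H4 at 1.11 Å and C1-C8 at 2.15 Å and O4-H4 at 1.31 Å at the transition state. The proton lies nearer O3, so the forecast that O3-H4 would be a little longer than O4-H4 does not hold. For what comes next, by bond order is meant the Wiberg bond order in the IAO basis, by charge the IAO charge, at B3LYP-D3(BJ)/def2-SVP on the data set's geometries. Among the two bonds to the proton and the two carbon-carbon bonds, the calculation gives O3-H4 with a bond order of 0.52 at the transition state and O4-H4 with a bond order of 0.34. The carbon pair shows C8-C2 with a bond order of 0.33 and C1-C8 with a bond order of 0.40. The two carbon-oxygen bonds of the ring come out as C1-O4 with a bond order of 1.38 and C2-O3 with a bond order of 1.33. On how far each proton bond has come: O3-H4 has made 64% of its change in bond order, and O4-H4 has made 64% of its change in bond order. On the two carbon-carbon bonds: C8-C2 has made 34% of its change in bond order, and C1-C8 has made 58% of its change in bond order. For the proton bond and the new carbon-carbon bond, at the transition state, O3-H4 is further along than C8-C2. Over the ring, on average the four forming and breaking bonds stand at 55% of their change in bond order at the transition state. The charges on the migrating carbon and on the proton are, by the calculation, -0.25 e on C8 and 0.33 e on H4.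

The next question is how high the saddle point stands. Throughout, energies are given in electronic energy at B3LYP-D3/TZVP in the gas phase, unless something else is named, and a barrier is counted from the reactant as the data set optimised it on its own. The RGD1 data set reports no path followed from this saddle point at a DFT level; it assigned the saddle point to this reaction with a trained classifier; the energies, at B3LYP-D3/TZVP, are the set's own, and the bond orders and charges are ours, at B3LYP-D3(BJ)/def2-SVP on the set's geometries. The calculation gives a barrier in electronic energy at B3LYP-D3/TZVP in the gas phase (above the reactant as the data set optimised it on its own) that comes to 70.7 kcal/mol. Between the two sides it gives a reaction energy in electronic energy at B3LYP-D3/TZVP in the gas phase (between the molecules of the two sides, each as the data set optimised it on its own) that comes to -14.5 kcal/mol. For the way back it gives a reverse barrier in electronic energy at B3LYP-D3/TZVP in the gas phase (above the product as the data set optimised it on its own) that comes to 85.2 kcal/mol.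

The verdicts come item by item. On the height of the saddle point: the blind forecast of 48.0 kcal/mol for the barrier in electronic energy at B3LYP-D3/TZVP in the gas phase (above the reactant as the data set optimised it on its own) lies 22.7 kcal/mol under the calculated value. On the place of the transition state between the two sides: the blind forecast that the transition state would be central holds: the transition state is central. On the forming bond to the proton: the blind forecast of 1.22 Å for O3-H4 at the transition state is 0.11 Å longer than the calculated value and counts as a hit. On the breaking bond to the proton: the forecast of 1.17 Å for O4-H4 is 0.14 Å shorter than the calculated value and counts as a hit.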